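How hard is it to pull this bridged ether apart into a furan and an alkyne, `c1cncc([C:6]2=[CH:1][C@@H:5]3O[C@H:7]2[CH:8]=[CH:2]3)c1>>o1[cH:7][cH:8][cH:2][cH:5]1.c1cncc([C:6]#[CH:1])c1`, and what does the molecule look like at the top of the climb?

Let us start where a forecaster started, with the structures alone in hand. The forecaster thought that this bridged ether would come apart in one cyclic shift of electrons and release a furan ring. As drawn, from left to right, this step is a retro-Diels-Alder loss of an alkyne from a 7-oxanorbornadiene to a furan.

Look first at what is drawn. An oxygen atom bridges C5 and C7. C5 is also bonded to C1 and C2, and C7 is also bonded to C6 and C8. C1 and C6 share one double bond, with the pyridine ring on C6 and a hydrogen on C1. C8 and C2 share the other double bond. To reach the products, C7-C6 breaks and C5-C1 breaks. C7-C8 rises to a double bond, and so does C2-C5, while C8-C2 drops to a single bond. The double bond between C1 and C6 appears on the product side as the triple bond of the alkyne, with the pyridine ring still on C6.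

How high should the barrier be? The forecaster reasoned that ending in a furan ring should make this step easier than the same step in an all-carbon framework. The forecaster argued that the oxygen bridge should weaken the bridgehead bonds through its inductive pull. Yet it reasoned that both carbon-carbon bonds would have to be largely broken before the furan and the alkyne could pay anything back. The forecaster judged the barrier by weighing those arguments against each other.

What should the two breaking bonds look like at the saddle point? The forecaster reasoned that the pyridine ring on C6 would share out the change at that carbon as C7-C6 stretched. The forecaster argued that C1 with only its hydrogen would have no such help. The forecaster inferred that C7-C6 should stretch further than C5-C1. It also reasoned that both bonds would lie well beyond a normal single bond.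

And the look of the transition state? The forecaster pictured both bonds as stretched, with the furan not yet planar and the triple bond not yet complete. The forecaster concluded that the transition state would stand midway along the path.

Now to the calculation, with its conventions first. Energies are given in electronic energy at ωB97M-V/def2-TZVP//B3LYP-D3(BJ)/def2-SVP in the gas phase, unless something else is named, and a barrier is counted from the reactant at its lowest located minimum. The overall balance of the step comes out as a reaction energy of 14.2 kcal/mol in electronic energy between the separate, relaxed molecules of the two sides at ωB97M-V/def2-TZVP//B3LYP-D3(BJ)/def2-SVP in the gas phase. The climb to the transition state is a barrier of 41.9 kcal/mol in electronic energy above the reactant at its lowest located minimum at ωB97M-V/def2-TZVP//B3LYP-D3(BJ)/def2-SVP in the gas phase. The blind forecast of 30.0 kcal/mol for the barrier in electronic energy above the reactant at its lowest located minimum at ωB97M-V/def2-TZVP//B3LYP-D3(BJ)/def2-SVP in the gas phase came out 11.9 kcal/mol too low.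

Turning to the geometry, the path opens with a C7-C6 distance of 1.56 Å at the reactant end of the path. The saddle point then shows a C7-C6 distance of 2.39 Å at the transition state. The forecast of 2.28 Å for C7-C6 came out 0.11 Å too short, which counts as a hit.

The other breaking bond enters the path as a C5-C1 distance of 1.54 Å at the reactant end of the path. The optimised saddle point has a C5-C1 distance of 1.93 Å at the transition state. The forecast of 2.15 Å for C5-C1 came out 0.22 Å too long.

One more measure helps with the look of this structure. By bond order is meant the Wiberg bond order in the IAO basis, by charge the IAO charge, at B3LYP-D3(BJ)/def2-SVP. The two breaking bonds appear as C7-C6 with a bond order of 0.28 at the transition state and C5-C1 with a bond order of 0.52. The ring of the coming furan shows C7-C8 with a bond order of 1.35, C2-C5 with a bond order of 1.25 and C8-C2 with a bond order of 1.54. The alkyne end of the molecule has C1-C6 with a bond order of 2.34. C7-C6 has covered 70% of the way to its product bond order, and C5-C1 has covered 47% of the way to its product bond order. On average the two breaking bonds stand at 59% of their change in bond order. The blind forecast that the transition state would be central holds: this is a central transition state.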